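Notes for later: read the groups at the reacting atoms straight off the drawing, `C[BH-:3](C)[O+:1]=[C:6](c1ccoc1)C1CC1>>C[B:3](C)[O:1][C@H:6](c1ccoc1)C1CC1`. The step drawn here, read from left to right, is a hydride shift from boron to carbon in the Lewis adduct of a borane and a carbonyl compound. In `C[BH-:3](C)[O+:1]=[C:6](c1ccoc1)C1CC1`, B3 carries two methyl groups, H3 and O1, four bonds in all, and a formal negative charge. O1 carries the formal positive charge and a double bond to C6. C6 has no hydrogen; its other two partners are a furan ring and a cyclopropyl group. The furan is a five-membered ring with one oxygen, attached through a carbon that is not next to that oxygen. The cyclopropyl group is a three-membered carbon ring. Across the step, H3 passes from B3 to C6: the B3-H3 bond breaks and the H3-C6 bond forms. C6-O1 drops to a single bond. In `C[B:3](C)[O:1][C@H:6](c1ccoc1)C1CC1`, no formal charges remain. B3 has three bonds, to its two methyl groups and O1, and C6 has four, to O1, the former H3, the furan ring and the cyclopropyl group. The drawing gives C6 one defined configuration. The barriers told here are electronic energies, all at B3LYP-D3(BJ)/def2-SVP; the geometries are those optimised in the gas phase, and a solvent model enters by single-point energies on them; a barrier is counted from the reactant at its lowest located minimum. This step's barrier stands at 14.7 kcal/mol in the gas phase and at 15.9 kcal/mol in a conductor-like polarizable continuum model of acetonitrile: a change of +1.2 kcal/mol. Across the 257 steps counted in this class, a median shift of +2.8 kcal/mol is found, and a span of +2.0 kcal/mol to +3.4 kcal/mol for eight of ten; this step, itself counted, lies below that span. As for a further step of this class, to get the barrier in the conductor-like model of acetonitrile, add 2.8 kcal/mol to the one in the gas phase; the margin that goes with the estimate is 0.8 kcal/mol, the farthest that the span runs from its median; the margin speaks of the shift alone and leaves open whether the continuum model is right. For the step at hand, 14.7 kcal/mol plus 2.8 kcal/mol gives 17.5 kcal/mol, while the conductor-like model of acetonitrile gives 15.9 kcal/mol, a distance of 1.6 kcal/mol, outside the margin; with nothing added the gap would be 1.2 kcal/mol: on this step the rule does worse than leaving the barrier as it is.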